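`CC[c:4]1o[cH:5][cH:7][cH:9]1.N#C[C:8]#[C:3]C#N`

C4-C8 and C5-C3 are the two bonds that have to be made, and nothing has to be broken outright. The furan `CC[c:4]1[cH:9][cH:7][cH:5]o1` meets the alkyne `N#C[C:8]#[C:3]C#N`: its C4 joins C8 and its C5 joins C3. In the same step C4-C9 and C7-C5 drop to a single bond, C9-C7 rises to a double bond, and C8-C3 is drawn triple in the alkyne and double in the product. That product, `CC[C@@:4]12[CH:9]=[CH:7][C@@H:5](O1)[C:3](C#N)=[C:8]2C#N`, is a bridged ring with the oxygen as the bridge and a cyano group on each of C3 and C8.

The one change is the group on C4: ethyl in one member, methylthio in the other, `CS[c:4]1[cH:9][cH:7][cH:5]o1`. It sits directly on an atom that gains a bond, while C5, across the ring oxygen, carries a hydrogen. Two questions for anyone planning this reaction. What does the swap do to the barrier? And which of the two new bonds feels it?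

A word on the energies: unless something else is named, an energy here is an electronic energy at ωB97M-V/def2-TZVP on geometries from B3LYP-D3(BJ)/def2-SVP in the gas phase, and a barrier is counted from the separated molecules. For the swap itself, the calculation finds that from the ethyl member to the methylthio member the barrier in electronic energy above the separated molecules at ωB97M-V/def2-TZVP//B3LYP-D3(BJ)/def2-SVP in the gas phase goes up by 1.5 kcal/mol, from 12.3 kcal/mol to 13.8 kcal/mol.

Now the transition states, where the reacting atoms form a ring of six atoms in both members. Charges are IAO charges and bond orders are Wiberg bond orders in the IAO basis, at B3LYP-D3(BJ)/def2-SVP. The transition state is early in both members. The bond to look at is C4-C8, the new bond at the carbon that carries the group. How far has it come? In the optimised structures, the share of its change in bond order that C4-C8 has made at the transition state of the methylthio member, 21%, is smaller than that at the transition state of the ethyl member, 35%. Then C5-C3, at the carbon with the hydrogen: the share of its change in bond order that C5-C3 has made at the transition state of the methylthio member, 54%, is larger than that at the transition state of the ethyl member, 45%. Within the methylthio member, at the transition state of the methylthio member, C4-C8 is less advanced than C5-C3.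

What about the charges on the reacting carbons? On C4 itself, the charge on C4 at the transition state of the ethyl member, 0.23 e, is more positive than that at the transition state of the methylthio member, 0.09 e. Its partner C8 carries -0.08 e on C8 at the transition state of the ethyl member and -0.10 e on C8 at the transition state of the methylthio member. For the two carbons of the other new bond, the two members are about the same in the charge on C5 and the charge on C3, all at the transition state.

Where does the step end? Computed over the whole step, the reaction energy in electronic energy between the separate, relaxed molecules of the two sides at ωB97M-V/def2-TZVP//B3LYP-D3(BJ)/def2-SVP in the gas phase for the ethyl member, -23.9 kcal/mol, is lower than that for the methylthio member, -22.4 kcal/mol.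

And how does the barrier in this pair go with the progress of C4-C8 at the transition state?

In this pair the lower barrier in electronic energy above the separated molecules at ωB97M-V/def2-TZVP//B3LYP-D3(BJ)/def2-SVP in the gas phase goes with the larger share of its change in bond order that C4-C8 has made at the transition state.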